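In `CO[C:2]1(OC)[O:4][O:8][O:1][CH2:9]1>>[O+:1]([O-:8])=[CH2:9].CO[C:2](OC)=[O:4]`, two bonds have to break, C9-C2 and O8-O4.

As drawn, from left to right, this step is a cycloreversion of a primary ozonide to a carbonyl oxide and a carbonyl compound.

The left side is a single molecule, `CO[C:2]1(OC)[CH2:9][O:1][O:8][O:4]1`, a five-membered ring in which the three oxygens O4, O8 and O1 form a chain between C2 and C9, and C2 and C9 are directly bonded. C2 carries two methoxy groups, and C9 is a methylene carbon. The right side is two separate molecules. One is the carbonyl oxide `[CH2:9]=[O+:1][O-:8]`: C9-O1 rises to a double bond, O1 carries a formal positive charge, and O8, bonded to O1, carries a formal negative charge. The other is dimethyl carbonate, `CO[C:2](=[O:4])OC`: O4-C2 rises to a double bond, and C2 is a carbonyl carbon flanked by the methoxy groups. Each new double bond joins two atoms already bonded in the ring.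

The energies are electronic, in the gas phase; by reaction energy is meant the difference between the separate, relaxed molecules of the two sides; one set of geometries, optimised at B3LYP-D3(BJ)/def2-SVP, serves both levels. This step's reaction energy is -21.0 kcal/mol at B3LYP-D3(BJ)/def2-SVP and -17.3 kcal/mol at ωB97M-V/def2-TZVP; the shift is +3.7 kcal/mol. In this class, with 31 steps counted, the same change of level shifts the reaction energy by +3.5 kcal/mol in the median, by +2.5 kcal/mol to +4.1 kcal/mol in eight of ten; this step is among those counted and lies inside that span. For a further step of this class, the class's rule gives its reaction energy at ωB97M-V/def2-TZVP as the one at B3LYP-D3(BJ)/def2-SVP plus 3.5 kcal/mol; the margin is 1.0 kcal/mol, as far as that span reaches from the median; the margin tells how well the one level can stand in for the other in this class, not how accurate either is. Applied to this step, the rule turns -21.0 kcal/mol into -17.5 kcal/mol (plus 3.5 kcal/mol); the calculation at ωB97M-V/def2-TZVP has -17.3 kcal/mol, a gap of 0.2 kcal/mol, inside the margin.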